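Bonds to make and break, in `C[C:8]#[N+:7][N-:2]/[CH:4]=[N:1]/Cc1ccccc1>>C[c:8]1[n:7][n:2][cH:4][n:1]1Cc1ccccc1`: C8-N1 has to be made, and every pair of atoms joined on the left stays joined on the right. The step drawn here, read from left to right, is a ring closure of an N-imidoyl nitrile imine to a 4H-1,2,4-triazole.

Take nothing on trust and check the drawing atom by atom. The reactant holds an open chain of five atoms between its two substituents. C8 carries the methyl group and is triple-bonded to N7. N7 bears the formal plus charge and N2 the formal minus charge. N2 is joined to C4, which carries a hydrogen and is double-bonded to N1, and N1 carries the benzyl group. Joining C8 to N1 links the two ends of that chain. The drawn product has a five-membered ring and no formal charge on any atom. Going round it, C8, N7, N2, C4 and N1 make it up. In the drawing, C4-N1 drops to a single bond. N2-C4 rises to a double bond. C8-N7 is a triple bond on the left and a ring bond on the right. The methyl and benzyl groups keep their bonds.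

That much is bookkeeping. Heights and bond orders are for the calculation to give. For all that comes next, unless something else is named, an energy here is an electronic energy at B3LYP-D3(BJ)/def2-SVP in the gas phase and a barrier is counted from the minimum at the reactant end of the path. For the bonds, the bond orders are of Wiberg's kind, in the IAO basis and the charges are IAO charges.

Take C8 and N1 themselves: how far apart are they, and at what energy, near the start? Once 1% of the stretch of the path in which the bonds change lies behind, the electronic energy at B3LYP-D3(BJ)/def2-SVP in the gas phase has come to 5.5 kcal/mol above the minimum at the reactant end of the path; C8-N1 measures 2.60 Å (bond order 0.12).

Where does the transition state lie? The transition state is reached at 14% of the stretch of the path in which the bonds change. And how high is it, on a sceptic's reckoning? The calculation gives a barrier of 5.8 kcal/mol above the minimum at the reactant end of the path, in electronic energy at B3LYP-D3(BJ)/def2-SVP in the gas phase. Beside it stands a barrier of 4.0 kcal/mol above the minimum at the reactant end of the path, in electronic energy at ωB97M-V/def2-TZVP//B3LYP-D3(BJ)/def2-SVP in the gas phase.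

Is that transition state early or late, going by the forming bond? Early or late is judged here by the bond order: the forming bond has come 10% of its way at the transition state (early under 40%, late over 60%), which makes it early; the place on the way, in per cent of the stretch, is a second measure. At what point of the stretch is C8-N1 half changed? C8-N1 is half changed at 56% of the stretch of the path in which the bonds change. Along the path the bonds change in one stage.

Back to C8 and N1: how long is their bond past the transition state, how strong, and at what energy? Once 76% of the stretch of the path in which the bonds change lies behind, the electronic energy at B3LYP-D3(BJ)/def2-SVP in the gas phase has come to 18.1 kcal/mol below the minimum at the reactant end of the path; C8-N1 measures 1.73 Å (bond order 0.89). At 76% of that stretch the path is not yet at its end: the energy there lies 36.4 kcal/mol above the minimum at the product end of the path. The step as a whole carries a -54.5 kcal/mol reaction energy between the minima at the two ends of the path, in electronic energy at B3LYP-D3(BJ)/def2-SVP in the gas phase. This step's reaction energy is better taken from ωB97M-V/def2-TZVP, which on the same geometries gives -62.0 kcal/mol.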